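`CC(=O)[C:6]#[N+:8][O-:4].Fc1ccc([C:7]#[CH:5])cc1`

Two bonds have to be made: C6-C5 forms and O4-C7 forms. They join `CC(=O)[C:6]#[N+:8][O-:4]` to `Fc1ccc([C:7]#[CH:5])cc1`, and the product is `CC(=O)[c:6]1[n:8][o:4][c:7](-c2ccc(F)cc2)[cH:5]1`.

What do the drawings say about the atoms involved? C6 bears the acetyl group and is tied to N8, which is tied to O4; N8 is drawn with a positive formal charge and O4 with a negative one. C7 bears the fluorophenyl ring, and C5 is the end of the alkyne that bears a hydrogen. The carbon end of one molecule meets C5, and the oxygen end meets C7.

What shape does the saddle point take? The reacting atoms O4, N8, C6, C5 and C7 form a ring of five atoms there.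

Where do the geometries come from? The saddle point and the minima on both sides were optimised at B3LYP-D3(BJ)/def2-SVP, and every other level enters as a single point on those structures. For the energies, the level is B3LYP-D3(BJ)/def2-SVP in the gas phase and the energies are given in electronic energy, unless something else is named; a barrier is counted from the separated molecules.

How high is the barrier at each of the levels?

In the calculation, on the geometries optimised at B3LYP-D3(BJ)/def2-SVP, the saddle point's and those of the minima on both sides, the barrier in electronic energy above the separated molecules in the gas phase comes to 4.3 kcal/mol at B3LYP-D3(BJ)/def2-SVP, 7.7 kcal/mol at B3LYP/6-31G(d), 9.5 kcal/mol at B3LYP/def2-SVP, 6.3 kcal/mol at PBE0-D3(BJ)/def2-TZVP, 10.9 kcal/mol at ωB97M-V/def2-TZVP and 11.5 kcal/mol at ωB97X-D/def2-TZVP.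

What does the step release at the geometry's own level and at the two levels nearest to it by name? The computed result is a -85.8 kcal/mol reaction energy in electronic energy between the separate, relaxed molecules of the two sides at B3LYP-D3(BJ)/def2-SVP in the gas phase. Next comes a -83.7 kcal/mol reaction energy in electronic energy between the separate, relaxed molecules of the two sides at B3LYP/6-31G(d)//B3LYP-D3(BJ)/def2-SVP in the gas phase. Beside it stands a -80.1 kcal/mol reaction energy in electronic energy between the separate, relaxed molecules of the two sides at B3LYP/def2-SVP//B3LYP-D3(BJ)/def2-SVP in the gas phase.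

And at the three levels with the other basis set? One single point yields a -89.4 kcal/mol reaction energy in electronic energy between the separate, relaxed molecules of the two sides at PBE0-D3(BJ)/def2-TZVP//B3LYP-D3(BJ)/def2-SVP in the gas phase. Another yields a -89.5 kcal/mol reaction energy in electronic energy between the separate, relaxed molecules of the two sides at ωB97M-V/def2-TZVP//B3LYP-D3(BJ)/def2-SVP in the gas phase. The remaining one yields a -86.1 kcal/mol reaction energy in electronic energy between the separate, relaxed molecules of the two sides at ωB97X-D/def2-TZVP//B3LYP-D3(BJ)/def2-SVP in the gas phase.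

How does each barrier stand against that of the geometry's own level? In electronic energy in the gas phase, the change from B3LYP-D3(BJ)/def2-SVP to B3LYP/6-31G(d)//B3LYP-D3(BJ)/def2-SVP raises the barrier, counted from the separated molecules, by 3.4 kcal/mol. In electronic energy in the gas phase, the change from B3LYP-D3(BJ)/def2-SVP to B3LYP/def2-SVP//B3LYP-D3(BJ)/def2-SVP raises the barrier, counted from the separated molecules, by 5.2 kcal/mol.

Then the other three levels, in the same order as above. In electronic energy in the gas phase, the change from B3LYP-D3(BJ)/def2-SVP to PBE0-D3(BJ)/def2-TZVP//B3LYP-D3(BJ)/def2-SVP raises the barrier, counted from the separated molecules, by 2.0 kcal/mol. In electronic energy in the gas phase, the change from B3LYP-D3(BJ)/def2-SVP to ωB97M-V/def2-TZVP//B3LYP-D3(BJ)/def2-SVP raises the barrier, counted from the separated molecules, by 6.6 kcal/mol. In electronic energy in the gas phase, the change from B3LYP-D3(BJ)/def2-SVP to ωB97X-D/def2-TZVP//B3LYP-D3(BJ)/def2-SVP raises the barrier, counted from the separated molecules, by 7.2 kcal/mol.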